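`CS[C:9](=[S:5])[O:7][CH2:2][CH2:8]CC#N`

The ring in which the bonds change has six atoms at the saddle point, and the labels in the reaction let you walk round it as S5, C9, O7, C2, C8 and H8: `CS[C:9](=[S:5])[O:7][CH2:2][CH2:8]CC#N>>CS[C:9]([SH:5])=[O:7].N#CC[CH:8]=[CH2:2]`. The step drawn here, read from left to right, is a Chugaev elimination.

Start on the left, where there is one molecule, `CS[C:9](=[S:5])[O:7][CH2:2][CH2:8]CC#N`. It is a xanthate with no formal charge on any atom. Its centre is the carbon C9, which carries three groups: a methylthio group, the sulfur S5 as a double bond, and the oxygen O7 as a single bond. O7 is joined to C2, a methylene carbon with two hydrogens, and C2 is joined to C8, also a methylene carbon. C8 carries H8, a second hydrogen and a cyanomethyl group. The cyano group therefore stands one carbon away from C8, and the chain runs on from C8 to the nitrile.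

Now the right side, where there are two molecules. One is `CS[C:9]([SH:5])=[O:7]`, in which C9 still carries its methylthio group, but now has O7 as its double-bonded partner and S5 as a thiol sulfur that holds the former H8. The other is `N#CC[CH:8]=[CH2:2]`, an alkene with a terminal methylene at C2, and with C8 carrying one hydrogen and the cyanomethyl group.

Comparing the two sides gives the bookkeeping. The sulfur S5 takes H8 from C8, so the new bond H8-S5 forms and H8-C8 breaks. The bond C2-O7 breaks as well, and this is what separates the chain from the sulfur-bearing fragment. That makes one bond formed and two broken. The other three bonds of the ring stay in place and change their order: C8-C2 rises to a double bond, O7-C9 rises to a double bond, and C9-S5 drops to a single bond. The methylthio group on C9 and the cyanomethyl group on C8 come through unchanged, each on the same carbon on both sides of the arrow. All of this happens in the same step, with the hydrogen H8 passing round the ring from carbon to sulfur. What the structures leave open is how high the path climbs and how far these bonds have come at its top.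

Energies are electronic, at B3LYP-D3(BJ)/def2-SVP in the gas phase, counted from the minimum at the reactant end of the path; how far a bond has come means the share made of its change in Wiberg bond order between the path's two ends. 39.8 kcal/mol is the barrier, +9.0 kcal/mol the reaction energy. At the saddle point H8-S5 measures 1.76 Å (bond order 0.36), H8-C8 measures 1.26 Å (bond order 0.55) and C2-O7 measures 2.05 Å (bond order 0.33). There the three forming and breaking bonds have come 47% of their way on the mean; in its class, 61 steps computed alike, the median is 45% and eight of ten lie between 40% and 51%: this step lies inside that span. Of these steps the half with a reaction energy of +3.3 kcal/mol or under has its saddle points at a median of 42%, the other half at 48%: in this class the bonds have come less far at the saddle points of the steps with the lower reaction energies; this step is of the half with the higher reaction energies. Three classes, computed alike and ordered by their median reaction energies, each with that median and, behind it, the median of how far the bonds have come at its saddle points: a 1,3-dipolar cycloaddition of a nitrile sulfide to an alkene, 662 steps: -34.8 kcal/mol, 27%; a six-electron ring closure of a dienylketene to a cyclohexa-2,4-dienone, 118 steps: -28.6 kcal/mol, 27%; this step's class, 61 steps: +3.3 kcal/mol, 45%. Within 6 points of the median of this step's class: there lie eight of ten or more of its steps, and so much a next step of the class has to allow for; less far the lower that next step's reaction energy. At the more reliable ωB97M-V/def2-TZVP the median reaction energy for the 1,3-dipolar cycloaddition of a nitrile sulfide to an alkene would be about -45 kcal/mol in place of -34.8 kcal/mol.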